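`C[C:2]#[N+:6][O-:9].C[C:8](C)=[CH:1]C=O>>C[C:2]1=[N:6][O:9][C@@H:1](C=O)[C:8]1(C)C`

`C[C:2]#[N+:6][O-:9].CC(=O)O[CH:1]=[C:8](C)C>>CC(=O)O[C@@H:1]1[O:9][N:6]=[C:2](C)[C:8]1(C)C`

As drawn, from left to right, either reaction is a 1,3-dipolar cycloaddition of a nitrile oxide to an alkene. The single change between the two structures is the group on C1: the formyl member has a formyl group there, attached through its carbon, and the acetoxy member has an acetoxy group, attached through its ester oxygen. Everything else in the two drawings is shared. The nitrile oxide is acetonitrile oxide, the atom chain C2, N6, O9 with a methyl group on C2, a formal positive charge on N6 and a formal negative charge on O9. The alkene partner has its double bond between C8 and C1; C8 carries two methyl groups, and C1 carries one hydrogen beside the varied group. Two bonds form in each reaction, C2-C8 and O9-C1. C8-C1 drops to a single bond, C2-N6 goes from the triple bond as drawn to a double bond, and no atom leaves either molecule. The varied group therefore sits directly on an atom that gains a bond. Each product is a five-membered isoxazoline ring of C2, N6, O9, C1 and C8, uncharged, with a methyl group on C2 and two on C8; the formyl member gives the ring with a formyl group on C1, the acetoxy member the ring with an acetoxy group on C1.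

No lower barrier is named where the two lie within 1.0 kcal/mol; the barriers are told in electronic energy, in the gas phase; both levels are asked on one set of geometries, optimised at B3LYP-D3(BJ)/def2-SVP; the two barriers have one kind of zero: the separated molecules. At B3LYP/def2-SVP one finds a barrier of 19.5 kcal/mol for the formyl member and of 20.8 kcal/mol for the acetoxy member, a gap of 1.3 kcal/mol with the formyl member as the lower. The formyl member's barrier stands at 11.1 kcal/mol and the acetoxy member's at 12.6 kcal/mol at B3LYP-D3(BJ)/def2-SVP; between the two lies a gap of 1.5 kcal/mol, the formyl member being the lower. The barriers move by -8.4 kcal/mol for the formyl member and by -8.2 kcal/mol for the acetoxy member between B3LYP/def2-SVP and B3LYP-D3(BJ)/def2-SVP; the gap, the acetoxy member's barrier less the formyl member's, goes from +1.3 kcal/mol to +1.5 kcal/mol: a move of 0.2 kcal/mol. With 781 pairs of 884 reactions of this class counted, a barrier's move has a median size of 7.6 kcal/mol, a gap's move one of 0.5 kcal/mol, and eight of ten gaps move by no more than 1.2 kcal/mol; the order that is called at B3LYP/def2-SVP, in 420 pairs, stands at B3LYP-D3(BJ)/def2-SVP in 353, is turned round in 8 and is too close to call in 59; this pair is among those counted. Should a further pair of this class come up, take the gap at B3LYP/def2-SVP as the estimate of the gap at B3LYP-D3(BJ)/def2-SVP, usually to within 1.2 kcal/mol; a barrier by itself moves by 7.6 kcal/mol in the median, at least twice as far as a gap (0.5 kcal/mol); how true either level is lies outside these numbers. The gap of this pair moves by 0.2 kcal/mol, which lies within the 1.2 kcal/mol of eight in ten; the order of the two holds, with the formyl member the lower at B3LYP/def2-SVP as at B3LYP-D3(BJ)/def2-SVP.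

How often such an estimate holds was counted on some computed cases of the class; for further cases it may hold less often.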